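Seeing `C[O:1][N:5](C)[C@@H:9](C)[OH:3]` on one side and `C[O:1][C@@H:9](C)[N:5](C)[OH:3]` on the other, the forecaster thought first of a swap: two oxygen atoms would trade partners across the bond between N5 and C9. The drawn structures say what has to happen. In the reactant the methoxy oxygen O1 sits on nitrogen N5 and the hydroxyl oxygen O3 sits on carbon C9. In the product the methoxy oxygen is on the carbon and the hydroxyl oxygen is on the nitrogen. Two bonds break and two bonds form, and the reacting atoms form a ring of four atoms at the transition state.

The forecaster reasoned that an exchange through so small a ring should be costly. It reasoned that the oxygen atoms would have to reach around the carbon-nitrogen bond, and that the breaking and forming bonds would overlap poorly while all four are changing. The forecaster thought that the lone pair on nitrogen might help a little as O3 leaves the carbon. It expected next to nothing from the methyl groups or the methoxy group. From this the forecaster concluded that the barrier should be high, and it committed to a figure on that reasoning.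

On the look of the transition state, the forecaster argued from the likeness of the two ends. It reasoned that reactant and product should hold the same kinds of bonds and the same kinds of groups. The forecaster inferred that the saddle point should then lie midway between them. It pictured the two bonds at C9 as stretched by the same amount, and it guessed one common length for both.

Now to the optimised structures, starting with the carbon end of the ring. The bond that has to go starts from a C9-O3 distance of 1.40 Å at the reactant end of the path. At the saddle point the geometry has a C9-O3 distance of 1.89 Å at the transition state. The forecast of 2.00 Å for C9-O3 is 0.11 Å longer than the calculated value and counts as a hit. The new bond from the methoxy oxygen to the same carbon comes next, and the calculation finds a C9-O1 distance of 1.88 Å. About this length, the forecast of 2.00 Å for C9-O1 is 0.12 Å longer than the calculated value and counts as a hit. On the nitrogen side the same structure shows an N5-O1 distance of 1.98 Å and an N5-O3 distance of 1.95 Å.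

Lengths say where the atoms are, and bond orders say how much bonding is left; here charges are IAO charges and bond orders are Wiberg bond orders in the IAO basis, at B3LYP-D3(BJ)/def2-SVP. For the two bonds being given up, the bond order of N5-O1 at the transition state, 0.37, and that of C9-O3, 0.38, are about the same. For the two bonds being made, the bond order of N5-O3 at the transition state, 0.41, and that of C9-O1, 0.37, are about the same. Counted as progress, C9-O3 has covered 63% of the way to its product bond order at the transition state, while C9-O1 has covered 37% of the way to its product bond order. At the carbon atom, then, at the transition state, C9-O1 is less advanced than C9-O3. Over the whole ring, the four forming and breaking bonds have made 51% of their change in bond order on average at the transition state. As to where the saddle point lies between the two ends, the blind forecast that the transition state would be central holds: the transition state is central.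

What remains is the price of getting there. A word on how the energies are counted: barriers are counted from the minimum at the reactant end of the path; unless something else is named they are given in electronic energy, in the gas phase, at ωB97M-V/def2-TZVP//B3LYP-D3(BJ)/def2-SVP. Between the two ends the computed result is a reaction energy in electronic energy between the minima at the two ends of the path at ωB97M-V/def2-TZVP//B3LYP-D3(BJ)/def2-SVP in the gas phase that comes to 0.8 kcal/mol. The climb to the four-membered ring comes out as an 83.2 kcal/mol barrier in electronic energy above the minimum at the reactant end of the path at ωB97M-V/def2-TZVP//B3LYP-D3(BJ)/def2-SVP in the gas phase. Set against that number, the blind forecast of 45.0 kcal/mol for the barrier in electronic energy above the minimum at the reactant end of the path at ωB97M-V/def2-TZVP//B3LYP-D3(BJ)/def2-SVP in the gas phase lies 38.2 kcal/mol under the calculated value.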